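`C[C:6](C)=[CH2:9].FC(F)(F)[C:8](=[O:2])[O:7][OH:10]`

C6 bears two methyl groups and is joined by a double bond to C9, a methylene end. On the other partner, a trifluoromethyl group stands on the carbonyl carbon C8, which also carries the carbonyl oxygen O2 and the peroxide chain of O7, O10 and H10. The reaction as drawn is `C[C:6](C)=[CH2:9].FC(F)(F)[C:8](=[O:2])[O:7][OH:10]>>C[C:6]1(C)[CH2:9][O:10]1.FC(F)(F)[C:8]([OH:2])=[O:7]`.

The step drawn here, read from left to right, is an epoxidation of an alkene by a peracid (the Prilezhaev reaction).

Which bonds must change? C9-O10 and C6-O10 form, O10-O7 and O10-H10 break, and H10-O2 forms. C9-C6 drops to a single bond, O7-C8 rises to a double bond, and C8-O2 drops to a single bond.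

How high should the climb be? The forecaster reasoned that the two methyl groups would raise the energy of the alkene pi orbital and speed up attack by the electrophilic oxygen. It reasoned that they would also stabilize the slight positive character on C6. The forecaster argued that the trifluoromethyl group would pull density from the peroxide oxygens and make O10 a better electrophile. Both partners should therefore push the barrier down.

How deep should the step go? The forecaster reasoned that a weak oxygen-oxygen single bond and a carbon-carbon pi bond would be traded for two strong carbon-oxygen single bonds. It reasoned that the peracid would also become a more stable carboxylic acid. The forecaster expected a strongly exothermic step.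

What does the climb come to? The level is ωB97M-V/def2-TZVP//B3LYP-D3(BJ)/def2-SVP in the gas phase and the energies are given in electronic energy, unless something else is named; a barrier is counted from the separated molecules. The calculation gives a 14.7 kcal/mol barrier in electronic energy above the separated molecules at ωB97M-V/def2-TZVP//B3LYP-D3(BJ)/def2-SVP in the gas phase. The blind forecast of 12.0 kcal/mol for the barrier in electronic energy above the separated molecules at ωB97M-V/def2-TZVP//B3LYP-D3(BJ)/def2-SVP in the gas phase came out 2.7 kcal/mol too low.

Does that figure stay put when the functional and basis set change on the same structures? With the saddle point and the minima on both sides kept as optimised at B3LYP-D3(BJ)/def2-SVP, the barrier in electronic energy above the separated molecules in the gas phase comes to 4.7 kcal/mol at B3LYP-D3(BJ)/def2-SVP, 15.5 kcal/mol at M06-2X/6-311+G(d,p), 18.4 kcal/mol at M06-2X/def2-TZVP and 14.7 kcal/mol at ωB97M-V/def2-TZVP.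

How far do the other levels move the figure from the one on which the geometries were made? Set against B3LYP-D3(BJ)/def2-SVP, M06-2X/6-311+G(d,p)//B3LYP-D3(BJ)/def2-SVP raises the barrier, counted from the separated molecules, by 10.8 kcal/mol, both in electronic energy in the gas phase. Set against B3LYP-D3(BJ)/def2-SVP, M06-2X/def2-TZVP//B3LYP-D3(BJ)/def2-SVP raises the barrier, counted from the separated molecules, by 13.7 kcal/mol, both in electronic energy in the gas phase.

Where does the step lead? The path ends with a -60.9 kcal/mol reaction energy in electronic energy between the minima at the two ends of the path at ωB97M-V/def2-TZVP//B3LYP-D3(BJ)/def2-SVP in the gas phase. Beside it stands a -61.3 kcal/mol reaction energy in electronic energy between the minima at the two ends of the path at B3LYP-D3(BJ)/def2-SVP in the gas phase. The calculation also has a -54.4 kcal/mol reaction energy in electronic energy between the separate, relaxed molecules of the two sides at ωB97M-V/def2-TZVP//B3LYP-D3(BJ)/def2-SVP in the gas phase. The blind forecast of -55.0 kcal/mol for the reaction energy in electronic energy between the separate, relaxed molecules of the two sides at ωB97M-V/def2-TZVP//B3LYP-D3(BJ)/def2-SVP in the gas phase came out 0.6 kcal/mol too low, which counts as a hit.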